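In `CCC/[C:1](C)=[S+:4]/[O-:8].C[C:7]#[C:3]C=O>>CCC[C@@:1]1(C)[S:4][O:8][C:7](C)=[C:3]1C=O`, two bonds have to be made, C1-C3 and O8-C7, and the drawn structures mark none as broken outright. The rest of the change lies in bonds that survive. C1-S4 drops to a single bond. C3-C7, a triple bond in the alkyne, drops to a double bond. S4-O8 is drawn as a single bond on both sides of the arrow, with a plus on S4 and a minus on O8 in the sulfine and neither sign in the product.

Take the two reactants in turn. The sulfine has C1 joined to a methyl group, a propyl chain and S4, and O8 sits on sulfur, so the chain C1, S4, O8 has C1 and O8 as its two ends. The alkyne carries a methyl group on C7 and a formyl group on C3. Its two carbons differ, so two pairings of ends can be drawn: C1 to C3 with O8 to C7, or the reverse. The reaction as drawn takes the pairing in which C1 bonds to the carbon bearing the formyl group and O8 bonds to the carbon bearing the methyl group. Both new bonds form in the same step.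

The product ring runs C1, S4, O8, C7, C3 and back to C1, with the C3-C7 double bond inside it, the formyl group still on C3 and the methyl group still on C7. C1 now carries four different groups: the methyl group, the propyl chain, S4 and C3. It is a stereocentre, drawn with one configuration. At the saddle point the reacting atoms form a ring of five atoms.

No structure was relaxed in a solvent: each number there rests on single points at the gas-phase geometries and is set against the gas phase; energies are electronic, at B3LYP-D3(BJ)/def2-SVP, the barrier counted from the complex of the two partners; 0.5 kcal/mol or less counts as about the same. For this saddle point the calculation gives a barrier of 18.0 kcal/mol in the gas phase. In acetonitrile the conductor-like model lowers the barrier by 0.8 kcal/mol and SMD lowers it by 1.0 kcal/mol. In toluene the conductor-like model lowers the barrier by 0.4 kcal/mol and SMD lowers it by 0.4 kcal/mol: both count as about the same as in the gas phase. Between the two solvents in the conductor-like model the barrier differs by 0.4 kcal/mol, which counts as about the same. By charge is meant the IAO charge. The labelled atoms are C1, S4 and O8 of the sulfine and C3 and C7 of the alkyne, and at them C1-C3 and O8-C7 form, C1-S4 drops to a single bond and C3-C7 drops to a double bond. Signs aside, the labelled atoms bear 0.40 e less charge at the transition state than at the reactant end of the path. In every 100 steps computed alike whose labelled atoms bear over 0.10 e less charge, signs aside, at the transition state, acetonitrile in the conductor-like model lowers the barrier in 31, raises it in 33 and leaves it about the same in 36: this step belongs to the 31 with the lower barrier; in SMD acetonitrile lowers this step's barrier. The def2-SVP basis is too small for the bonds of oxidised sulfur. B3LYP-D3(BJ)/def2-SVP puts this step's gas-phase barrier too low: on the same geometries ωB97M-V/def2-TZVP gives 25.3 kcal/mol.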